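What has to be made and what has to be broken in `C[C:7](C)=[O+:8][O-:3].C1CC1C[OH:5]>>C[C:7](C)([O:8][OH:3])[O:5]CC1CC1`?

Two bonds have to be made, C7-O5 and O3-H5, and one has to be broken, O5-H5. The step drawn here, read from left to right, is an addition of the O-H bond of a single water or alcohol molecule across a carbonyl oxide, computed in the gas phase.

Take the left side of the arrow. The carbonyl oxide `C[C:7](C)=[O+:8][O-:3]` has two methyl groups on C7 and a double bond from C7 to O8, and O8 is bonded in turn to O3. As drawn, O8 bears a formal positive charge and O3 a formal negative charge. The alcohol `C1CC1C[OH:5]` has H5 on O5, and O5 is bonded to a methylene carbon. That methylene carbon stands on a three-membered carbon ring.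

Now take the right side, where one molecule stands: `C[C:7](C)([O:8][OH:3])[O:5]CC1CC1`. Here C7 has four single bonds, to the two methyl carbons, to O8 and to O5. C7-O8 drops to a single bond. H5 leaves O5 and passes to O3, which makes O3 the end of a hydroperoxy group attached to C7 through O8. O5 now stands between C7 and the methylene carbon as an ether oxygen. Neither O8 nor O3 bears a formal charge in this molecule.

Both levels are run on one set of geometries, from B3LYP-D3(BJ)/def2-SVP; a reaction energy is the difference between the separate, relaxed molecules of the two sides; all energies are electronic energies in the gas phase. This step's reaction energy is -43.5 kcal/mol at B3LYP-D3(BJ)/def2-SVP and -35.5 kcal/mol at B3LYP-D3(BJ)/def2-TZVP; the shift is +8.0 kcal/mol. Within the class, over 95 counted steps, the median shift is +8.8 kcal/mol and eight of ten fall between +6.6 kcal/mol and +10.3 kcal/mol; this step is among those counted and lies inside that span. With a further step of this class in hand, the class's rule gives that step's reaction energy at B3LYP-D3(BJ)/def2-TZVP as the one at B3LYP-D3(BJ)/def2-SVP plus 8.8 kcal/mol, with a margin of 2.2 kcal/mol, that span's farthest reach from its median; such a margin covers the move from one level to the other and says nothing of the error left at the second. Worked on this step, -43.5 kcal/mol plus 8.8 kcal/mol makes -34.7 kcal/mol; the calculation at B3LYP-D3(BJ)/def2-TZVP has -35.5 kcal/mol; the two values lie 0.8 kcal/mol apart, inside the margin.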